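`C[C:4](=O)[C:9](C)(C)[C:5]#[CH:1]`

Let us start with the bonds. C4-C1 forms and C9-C4 breaks: the acetyl carbon C4 leaves the quaternary carbon C9 and lands on the terminal alkyne carbon C1. Between these two ends sits C5. C9-C5 rises to a double bond, and C5-C1 drops to a double bond, so the alkyne of `C[C:4](=O)[C:9](C)(C)[C:5]#[CH:1]` turns into the allene of `C[C:4](=O)[CH:1]=[C:5]=[C:9](C)C`. We write the whole step as `C[C:4](=O)[C:9](C)(C)[C:5]#[CH:1]>>C[C:4](=O)[CH:1]=[C:5]=[C:9](C)C`.

Now we count the atoms that take part. C4, C9, C5 and C1 are all we have, and at the saddle point these reacting atoms form a ring of four atoms. The acetyl group keeps its methyl group and its oxygen throughout, and C9 keeps its two methyl groups.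

The saddle point and the minima on both sides of it are optimised at B3LYP-D3(BJ)/def2-SVP; the other levels are single points on those geometries. Two questions are open on our board. How high is the barrier for this acyl shift? And what does each of the other levels make of the same step?

Before any energy goes on the board, we fix the convention: what follows is electronic energy at B3LYP-D3(BJ)/def2-SVP in the gas phase wherever nothing else is named, with each barrier counted from the minimum at the reactant end of the path.

For the barriers we take the levels one after another: on the geometries optimised at B3LYP-D3(BJ)/def2-SVP, the saddle point's and those of the minima on both sides, the barrier in electronic energy above the minimum at the reactant end of the path in the gas phase comes to 53.7 kcal/mol at B3LYP-D3(BJ)/def2-SVP, 54.3 kcal/mol at B3LYP/def2-SVP and 57.3 kcal/mol at M06-2X/def2-TZVP.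

The reaction energies get their own corner of the board. At the level of the geometry the computed step has a -13.0 kcal/mol reaction energy in electronic energy between the minima at the two ends of the path at B3LYP-D3(BJ)/def2-SVP in the gas phase. Next to it we write a -15.1 kcal/mol reaction energy in electronic energy between the minima at the two ends of the path at B3LYP/def2-SVP//B3LYP-D3(BJ)/def2-SVP in the gas phase. The third entry is a -8.4 kcal/mol reaction energy in electronic energy between the minima at the two ends of the path at M06-2X/def2-TZVP//B3LYP-D3(BJ)/def2-SVP in the gas phase.

Now the shifts in the barrier, in the same order. As for the dispersion term, at B3LYP-D3(BJ)/def2-SVP, in electronic energy, the D3(BJ) dispersion term moves the barrier, counted from the minimum at the reactant end of the path, by 0.6 kcal/mol, which counts as about the same. For the remaining level, going from B3LYP-D3(BJ)/def2-SVP to M06-2X/def2-TZVP//B3LYP-D3(BJ)/def2-SVP, in electronic energy in the gas phase, raises the barrier, counted from the minimum at the reactant end of the path, by 3.6 kcal/mol.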